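`COc1ccccc1[C:4](=[S:6])[O:2][c:8]1ccccc1`

A: Start with the atoms as drawn. C4 carries S6 by a double bond, O2 by a single bond, and an aryl ring that has a methoxy group on the ring carbon next to the point of attachment. O2 links C4 to C8, a ring carbon of an unsubstituted phenyl ring.

B: Does the methoxy group sit on a reacting atom?

A: No, its oxygen is bonded to a ring carbon outside the set of labelled atoms. Here is the whole change: `COc1ccccc1[C:4](=[S:6])[O:2][c:8]1ccccc1>>COc1ccccc1[C:4]([S:6][c:8]1ccccc1)=[O:2]`

B: What does that drawing ask of the bonds?

A: The step drawn here, read from left to right, is a 1,3 shift of an aryl group from oxygen to sulfur in O-aryl thiono compounds.

A: Reading the two structures, C8-S6 forms and C8-O2 breaks. C4-S6 drops to a single bond, and O2-C4 rises to a double bond. C8 stays in its phenyl ring throughout.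

B: The open questions, then. At the saddle point, is C8 bonded to both O2 and S6? How long are those two contacts?

A: The optimised saddle point has lengths of 2.27 Å for C8-S6 and 1.83 Å for C8-O2 at the transition state. For comparison, the two ends of the path have C8-O2 measuring 1.39 Å at the reactant end of the path and C8-S6 measuring 1.79 Å at the product end of the path. To go beyond lengths we need one convention: charges are IAO charges and bond orders are Wiberg bond orders in the IAO basis, at B3LYP-D3(BJ)/def2-SVP.

B: Then how far has each bond come?

A: The saddle point carries C8-S6 with a bond order of 0.54 at the transition state and C8-O2 with a bond order of 0.46. C8-S6 has covered 54% of the way to its product bond order, and C8-O2 has covered 52% of the way to its product bond order. The two forming and breaking bonds have made 53% of their change in bond order on average. This is a central transition state.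

B: And the two bonds around C4?

A: There the same structure has O2-C4 with a bond order of 1.41 at the transition state and C4-S6 with a bond order of 1.36.

B: Does the path pass through any intermediate stage?

A: Along the path the bonds change in one stage.

B: The aryl carbon is travelling between two different atoms. Which of them gives up charge on the way to the saddle point, and which takes it on?

A: The sulfur end shows -0.12 e on S6 at the reactant end of the path and then 0.00 e on S6 at the transition state. The oxygen end shows -0.29 e on O2 at the reactant end of the path and then -0.37 e on O2 at the transition state. The travelling carbon shows 0.20 e on C8 at the reactant end of the path and then 0.15 e on C8 at the transition state.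

B: Now the energy. How high is this saddle point?

A: One convention again: the setting, unless another is named: electronic energy, ωB97M-V/def2-TZVP//B3LYP-D3(BJ)/def2-SVP, the gas phase, with a barrier measured from the minimum at the reactant end of the path. The climb comes out as a 39.8 kcal/mol barrier at ωB97M-V/def2-TZVP//B3LYP-D3(BJ)/def2-SVP in the gas phase, in electronic energy, above the minimum at the reactant end of the path.

B: And where does the step end?

A: The calculation closes the step with a -13.8 kcal/mol reaction energy at ωB97M-V/def2-TZVP//B3LYP-D3(BJ)/def2-SVP in the gas phase, in electronic energy, between the minima at the two ends of the path.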